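In `C[C:9]#[N+:2][CH-:5]/[C:1](C1CC1)=[N:7]/C>>C[c:9]1[n:2][cH:5][c:1](C2CC2)[n:7]1C`, the bond to be made is C9-N7, and the bonds to be taken down in order are C9-N2 and C1-N7.

The step drawn here, read from left to right, is a ring closure of a C-imidoyl nitrile ylide to an imidazole.

The reactant is an open chain of five labelled atoms, running C9, N2, C5, C1, N7. C9 carries a methyl group and is triple-bonded to N2, which bears the formal positive charge. N2 is singly bonded to C5, a carbon with one hydrogen and the formal negative charge. C5 is singly bonded to C1. C1 carries a cyclopropyl group and is double-bonded to N7, and N7 carries a methyl group of its own. C9 and N7 are the two ends of the chain, and nothing joins them in the reactant.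

Four bonds change in this step. C9-N7 forms, and it is the one new bond, between two atoms that were not joined. C9-N2 drops from a triple to a double bond. C5-C1 rises to a double bond. C1-N7 drops to a single bond. No bond breaks outright, and the step adds no atom and removes none.

The product is a neutral five-membered ring made up of C9, N2, C5, C1 and N7, closed by the new bond, with both formal charges gone. N7 now bears its methyl group and two ring bonds, while the methyl group on C9, the hydrogen on C5 and the cyclopropyl group on C1 all stand on the ring.

Barriers from the reactant at its lowest located minimum, in electronic energy, in the gas phase, on geometries optimised at B3LYP-D3(BJ)/def2-SVP.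

The barrier of this step: 1.5 kcal/mol at B3LYP-D3(BJ)/def2-SVP; 2.1 kcal/mol at B3LYP-D3(BJ)/def2-TZVP; the move, +0.6 kcal/mol.

Over 40 steps of the class, computed alike, that change has a median of +0.4 kcal/mol; its middle eight tenths run from -0.1 kcal/mol to +0.7 kcal/mol: this step lies inside that span.

Between B3LYP-D3(BJ)/def2-SVP and B3LYP-D3(BJ)/def2-TZVP the class's median move is small, +0.4 kcal/mol: on a next step of this class computed alike it is the allowance that counts: 0.5 kcal/mol around the barrier at B3LYP-D3(BJ)/def2-SVP with the median added, as in eight of ten or more of these steps.

For this step the sum is 1.9 kcal/mol and the barrier at B3LYP-D3(BJ)/def2-TZVP 2.1 kcal/mol: 0.2 kcal/mol apart, within the allowance; taken as it is, the barrier at B3LYP-D3(BJ)/def2-SVP misses that at B3LYP-D3(BJ)/def2-TZVP by 0.6 kcal/mol; this step is one of the 40 steps counted.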